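Note to self: start with what hangs on the reacting atoms in `[F:6][C:1][F:2].CC(C)(c1ccc(C(F)(F)F)cc1)[C:3]#[CH:7]>>CC(C)(c1ccc(C(F)(F)F)cc1)[C:3]1=[CH:7][C@@:1]1([F:6])[F:2]`.

As drawn, from left to right, this step is an addition of a singlet carbene to an alkyne (a cyclopropene forms).

The carbene `[F:6][C:1][F:2]` is a single carbon, C1, carrying two fluorines, F6 and F2. Those two atoms are its only substituents: it has no hydrogen and no carbon neighbour, and it is drawn with no formal charge. The alkyne `[CH:7]#[C:3]C(C)(C)c1ccc(C(F)(F)F)cc1` has its triple bond between C3 and C7. C7 is the terminal end and bears one hydrogen. C3 is the internal end, and its one substituent is a quaternary carbon. That quaternary carbon bears two methyl groups and a benzene ring, and the ring carries a trifluoromethyl group para to the point of attachment. Careful here: the quaternary carbon is the direct neighbour of C3, and the benzene ring is one atom further out. None of the ring carbons has a label, and neither do the methyl carbons or the trifluoromethyl carbon. The labelled atoms that take part are C1, C3 and C7, plus the two fluorines on C1.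

Now the bond bookkeeping. C1 has to end up bonded to both alkyne carbons. The C1-C7 bond forms and the C1-C3 bond forms, both in the same step, and no bond breaks. The C7-C3 bond changes from triple to double as drawn. What is new in `CC(C)([C:3]1=[CH:7][C:1]1([F:6])[F:2])c1ccc(C(F)(F)F)cc1` is a three-membered carbon ring made of C1, C3 and C7. C1 is now a saturated ring carbon bearing both fluorines, while C3 and C7 are the doubly bonded ring carbons, with the quaternary carbon on C3 and the hydrogen on C7. The quaternary carbon, its methyl groups and the substituted benzene ring are drawn the same on both sides.

B3LYP-D3(BJ)/def2-SVP for energies, geometries and harmonic frequencies alike, ideal gases at 298.15 K and 1 atm each; in this class two molecules meet at the saddle point, and barriers count from the separated molecules.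

The Gibbs free energy of activation is the electronic barrier plus the changes in zero-point energy and thermal enthalpy, plus the entropy term, which is minus the temperature times the change in entropy.

The barrier goes from 4.1 kcal/mol in electronic energy to 16.7 kcal/mol in free energy: by +12.6 kcal/mol.

By itself the entropy term is +12.2 kcal/mol: two molecules that moved freely are one unit at the saddle point, and that motion is now vibration.

35 reactions counted for the class: a median correction of +11.8 kcal/mol, four in five between +10.7 kcal/mol and +12.3 kcal/mol; here it lies over that range.

A margin of 1.1 kcal/mol around the electronic barrier plus 11.8 kcal/mol took in at least four in five of these reactions: keep it for a further reaction.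

This reaction's own sum, 15.9 kcal/mol, misses the computed 16.7 kcal/mol by 0.8 kcal/mol: inside the margin; the margin is the longer of that range's two sides from the median, so a reaction beyond the end nearer the median can still lie inside it. On the same geometries the more reliable ωB97M-V/def2-TZVP gives this step an electronic barrier of 11.4 kcal/mol.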